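Start with what sits at the reacting atoms of `C[C:1]1(C)[S:2][CH:9]=[CH:5][CH:6]=[C:7]1C(F)F`. C1, the saturated ring carbon, carries two methyl groups and is bonded to S2 and C7. C7, its neighbour, carries a difluoromethyl group. S2 has no substituent, only its two ring bonds, to C1 and C9. C9, C5 and C6 each carry one hydrogen, and the double bonds of the six-membered ring are drawn at C5-C9 and C7-C6. The step as drawn: `C[C:1]1(C)[S:2][CH:9]=[CH:5][CH:6]=[C:7]1C(F)F>>C[C:1](C)=[C:7](C(F)F)/[CH:6]=[CH:5]\[CH:9]=[S:2]`. The step drawn here, read from left to right, is a six-electron ring opening of a 2H-thiopyran, in which the bond from sulfur to the saturated ring carbon breaks, to an open-chain thiocarbonyl compound with a cis middle double bond. S2-C1 breaks, and this opens the ring. C7-C6 drops to a single bond, and so does C5-C9. In the open chain of `C[C:1](C)=[C:7](C(F)F)/[CH:6]=[CH:5]\[CH:9]=[S:2]`, C1-C7 rises to a double bond, which puts the two methyl groups on a double-bonded carbon. C6-C5 rises to a double bond in the middle of the chain. S2-C9 rises to a double bond as well, with S2 now a terminal sulfur bonded to C9 alone. Electronic energies in the gas phase, barriers from the reactant at its lowest located minimum; both levels on geometries from B3LYP-D3(BJ)/def2-SVP. +1.0 kcal/mol: by so much this step's barrier moves from M06-2X/def2-TZVP, 31.3 kcal/mol, to ωB97M-V/def2-TZVP, 32.3 kcal/mol. Computed alike, 290 steps of its class show a median move of +1.2 kcal/mol; eight of ten moves range from +0.8 kcal/mol to +1.4 kcal/mol: this step lies inside that span. For a next step computed alike expect the barrier at ωB97M-V/def2-TZVP within 0.4 kcal/mol of its barrier at M06-2X/def2-TZVP plus the class's median: no fewer than eight of ten counted steps lay within the allowance. With nothing added this step's barriers at M06-2X/def2-TZVP and at ωB97M-V/def2-TZVP lie 1.0 kcal/mol apart; the sum comes to 32.5 kcal/mol with the median, 0.2 kcal/mol away: within the allowance. This step belongs to the 290 steps counted.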